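A: The forecaster pictured `[c:4]1(cc(c(cc1)Cl)Cl)[CH2:5]C(N(CCN1CCCC1)C)=O.O=C1[N:2](C(c2ccccc12)=O)[O:6]>>C1CCN(C1)CCN(C)C(=O)[CH:5][c:4]1ccc(Cl)c(c1)Cl.[N:2]1(C(c2ccccc2C1=O)=O)[OH:6]` as an electrophilic oxygen-centred radical taking H5 from C5. The reaction is a hydrogen atom transfer to the phthalimide N-oxyl radical.

B: What is attached to the two reacting atoms?

A: C5 carries H5, the amide carbonyl and the dichlorophenyl ring through C4. O6 is bonded to N2 of the phthalimide. H5-O6 forms and C5-H5 breaks.

B: How strong should the bond at C5 be?

A: The forecaster reasoned that the new radical would spread into the ring and, to a lesser degree, into the amide. It expected a fairly weak carbon-hydrogen bond. It judged the new oxygen-hydrogen bond to be somewhat stronger. The forecaster concluded that the step should be mildly exothermic.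

B: What would the substituents do to the barrier?

A: The forecaster argued that the chlorine atoms and the amide carbonyl should reduce the polar stabilisation and raise the barrier slightly. It thought the donation from the amide nitrogen would soften this. The pyrrolidine nitrogen was thought to bind the two partners a little, and that should add to the barrier.

B: And the vibrations?

A: Loss of zero-point energy should lower the barrier, while the tighter transition state should raise the free energy somewhat.

B: How would the hydrogen be placed between carbon and oxygen?

A: The forecaster expected a transition state close to symmetric. It reasoned that a slightly exothermic step should leave the hydrogen a little nearer its origin in relative stretch terms. It also expected H5-O6 to be the shorter distance, since oxygen-hydrogen bonds should be intrinsically shorter.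

B: What does the calculation have to say?

A: For the energies, barriers are counted from the complex of both partners, as gas-phase free energy (low modes after Grimme, at 298 K and 1 atm). Behind the energies and geometries stands OrbMol v2 (a neural network potential). The potential mimics ωB97M-V/def2-TZVPD. A small network taught on like steps at the potential's target DFT level corrected the electronic energies.

B: How high is the step?

A: The computation returns a barrier of 17.2 kcal/mol. The blind guess of 12.0 kcal/mol for the barrier lies 5.2 kcal/mol under the calculated value. Just one starting conformer and arrangement of the partners was followed.

B: What do the neighbouring bonds look like?

A: The bond from C5 to the ring has C5-C4 of length 1.51 Å at the reactant end, a C5-C4 distance of 1.46 Å in the transition structure and a C5-C4 distance of 1.41 Å at the end of the path. On the imide side, the optimised structures have N2-O6 at 1.25 Å at the start of the path, an N2-O6 distance of 1.31 Å at the transition state and an N2-O6 distance of 1.36 Å at the product end.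

B: And the bond that breaks?

A: Here the computed values are a C5-H5 distance of 1.09 Å in the path's first minimum and a C5-H5 distance of 1.32 Å at the transition state. The guess of 1.29 Å for C5-H5 is 0.03 Å shorter than the calculated value.

B: And the new bond to oxygen?

A: It comes out with H5-O6 at 0.98 Å in the path's last minimum. Its partner value is an H5-O6 distance of 1.24 Å at the saddle. The forecast of 1.21 Å for H5-O6 is 0.03 Å shorter than the calculated value. A hydrogen bond that is not drawn joins the former H5 to a nitrogen (two bonds from C5) at the end. The correction enters the electronic energy only, and the thermal terms are the potential's own.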